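Student: When these two molecules join, how far has each new bond got by the top of the barrier?

Tutor: Which of the two new bonds has come further at the transition state, and what does it cost to get there? Start from the drawing: `COC(=O)[CH:7]=[N+:4]=[N-:2].COC(=O)[C:5]#[N:8]>>COC(=O)[C@H:7]1[N:4]=[N:2][N:8]=[C:5]1C(=O)OC`. As drawn, from left to right, this step is a 1,3-dipolar cycloaddition of a diazo compound to a nitrile. Partner A is `COC(=O)[CH:7]=[N+:4]=[N-:2]`, which bears N2, N4 and C7, and partner B is `COC(=O)[C:5]#[N:8]`, which bears C5 and N8.

On the left, C7 carries one hydrogen and an ester group and is double-bonded to N4, which is double-bonded to the end atom N2. In the other molecule, C5 carries the second ester group and is triple-bonded to N8. Two bonds form, C7-C5 and N2-N8, and the product is a ring of five atoms: C7, N4, N2, N8 and C5. C7-N4 drops to a single bond, and C5-N8 drops to a double bond. Each carbon of the new C7-C5 bond bears an ester group. Three things are open. How do the two new bonds compare at the saddle point? Which partner gives electrons? How high is the barrier?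

Take the geometry to begin with. The optimised transition state, with a single imaginary frequency of 486i cm-1, has 1.94 Å for C7-C5 and 2.24 Å for N2-N8 at the transition state. In the product, the same pairs of atoms stand at a C7-C5 distance of 1.49 Å at the product end of the path and an N2-N8 distance of 1.46 Å.

Distances alone leave the comparison open, so turn to bond orders. The charges are IAO charges and the bond orders are of Wiberg's kind, in the IAO basis, at B3LYP-D3(BJ)/def2-SVP. The saddle point has a C7-C5 bond order of 0.46 at the transition state and an N2-N8 bond order of 0.31. At the transition state, N2-N8 is less advanced than C7-C5. In the calculation, C7-C5 has covered 46% of the way to its product bond order at the transition state, and N2-N8 has covered 30% of the way to its product bond order. The two forming bonds have made 38% of their change in bond order on average, and this is an early transition state. The path has a single stage.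

Now the electrons. At the saddle point, partner A has given up 0.19 e of charge at the transition state, and partner B has taken up 0.19 e of charge at the transition state. Atom by atom, the calculation has a charge of -0.17 e on N8 at the reactant end of the path and then a charge of -0.27 e on N8 at the transition state. The frontier orbitals speak to the same question: the gap from the HOMO of partner B to the LUMO of partner A at B3LYP-D3(BJ)/def2-SVP, 6.9 eV, is larger than the gap from the HOMO of partner A to the LUMO of partner B at B3LYP-D3(BJ)/def2-SVP, 4.7 eV.

What remains is the energy. The level is PBE0-D3(BJ)/def2-SVP//B3LYP-D3(BJ)/def2-SVP in the gas phase and the energies are given in enthalpy, unless something else is named; a barrier is counted from the complex of the two partners. What does it take to bend each partner into shape? In the calculation, the electronic distortion energy of partner A at B3LYP-D3(BJ)/def2-SVP in the gas phase, 26.5 kcal/mol, is larger than that of partner B, 11.8 kcal/mol. Set against that cost stands an electronic interaction energy of -22.6 kcal/mol between the two distorted partners at the transition state at B3LYP-D3(BJ)/def2-SVP in the gas phase.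

How high, then, is the step? The calculation gives a barrier above the complex of the two partners, in enthalpy at PBE0-D3(BJ)/def2-SVP//B3LYP-D3(BJ)/def2-SVP in the gas phase that comes to 21.8 kcal/mol. And where does the step end? The path closes with a reaction energy between the minima at the two ends of the path, in enthalpy at PBE0-D3(BJ)/def2-SVP//B3LYP-D3(BJ)/def2-SVP in the gas phase that comes to -5.3 kcal/mol.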